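What happens when the two partners in `[CH:5]#[N+:1][NH-:6].C1CC([CH:9]=[CH2:8])C1>>C1CC([C@@H:9]2[CH:5]=[N:1][NH:6][CH2:8]2)C1` meet, and how high is the barrier of that step from one setting to the next?

Start with the ring of five reacting atoms at the saddle point: C5, N1, N6, C8 and C9, linked in that order, with C9 joined back to C5 through a bond that is forming. Three of those atoms come from `[CH:5]#[N+:1][NH-:6]`, a chain of three heavy atoms. C5 carries one hydrogen and a triple bond to N1, N1 bears a formal plus charge, and N6 carries one hydrogen and a formal minus charge. The other two come from `[CH2:8]=[CH:9]C1CCC1`: C8 is the methylene end of the double bond, and C9 is the carbon that holds the cyclobutyl group.

Now read the ends of the chain against the ends of the double bond. In the product `[CH:5]1=[N:1][NH:6][CH2:8][C@@H:9]1C1CCC1`, C5 is bonded to C9 and N6 to C8, so the carbon end of the chain meets the substituted alkene carbon and the nitrogen end meets the methylene end. C5-C9 and N6-C8 are the two new bonds, and they close the ring in the same step. The product's ring has five atoms, two of them adjacent nitrogens.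

C5-N1 drops to a double bond, the only double bond in the drawn ring. C9-C8 drops to a single bond. N1-N6 is drawn single on both sides of the arrow. The product is drawn with no formal charge on any atom. Each hydrogen stays where it is: C5 has its one, N6 its one, C8 its two and C9 its one. The four-membered ring is the same on both sides and stays bonded to C9. C9 ends up with four different neighbours, namely hydrogen, the cyclobutyl group, C5 and C8, and the product is drawn with one configuration there.

How high is the saddle point that carries all of this?

No structure was relaxed in a solvent: each number there rests on single points at the gas-phase geometries and is set against the gas phase; energies are electronic, at B3LYP-D3(BJ)/def2-SVP, the barrier counted from the complex of the two partners; 0.5 kcal/mol or less counts as about the same. The calculation gives the step a barrier of 10.4 kcal/mol in the gas phase. With the conductor-like model, acetonitrile raises the barrier by 0.9 kcal/mol; toluene raises it by 0.5 kcal/mol: the second counts as about the same as in the gas phase. With SMD, acetonitrile raises the barrier by 0.3 kcal/mol; toluene raises it by 0.1 kcal/mol: both count as about the same as in the gas phase. Between the conductor-like model and SMD the barrier differs most for acetonitrile: by 0.6 kcal/mol, SMD's being the lower. The charges are IAO charges.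

The labelled atoms are C5, N1 and N6 of the chain and C8 and C9 of the double bond as drawn; at them C5-C9 and N6-C8 form, C5-N1 drops to a double bond and C9-C8 drops to a single bond. Signs aside, the labelled atoms bear 0.23 e less charge at the transition state than at the reactant end of the path. Of every 100 steps computed alike whose labelled atoms bear over 0.10 e less charge, signs aside, at the transition state, acetonitrile in the conductor-like model lowers the barrier in 31, leaves it about the same in 36 and raises it in 33: this step is one of the 33 with the higher barrier; in SMD acetonitrile leaves this step's barrier about the same.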